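`N#C[C:4]#[N+:1][O-:2].CC[CH:8]=[S:7]`

Five atoms make up the ring in which the bonds change: C4, N1, O2, C8 and S7. The step as drawn is `N#C[C:4]#[N+:1][O-:2].CC[CH:8]=[S:7]>>CC[C@H:8]1[O:2][N:1]=[C:4](C#N)[S:7]1`. As drawn, from left to right, this step is a 1,3-dipolar cycloaddition of a nitrile oxide to a thiocarbonyl group. Reading the left side: C4 carries the cyano group and is triply bonded to N1, and N1 carries O2, with a formal positive charge on N1 and a formal negative charge on O2. In the partner, S7 is double-bonded to C8, and C8 carries the ethyl group and one hydrogen. Two bonds form, C4-S7 and O2-C8, and these close the ring. S7-C8 drops to a single bond. C4-N1 is drawn triple on the left and double on the right.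

What do I write down when someone asks for the barrier of this step? How high is the saddle point above the two separated molecules? Which number comes out with another kind of energy, with another level, with another medium?

For these notes, energies are given in electronic energy at ωB97M-V/def2-TZVP//B3LYP-D3(BJ)/def2-SVP in the gas phase and a barrier is counted from the separated molecules, unless something else is named. The calculation finds a 5.7 kcal/mol barrier in electronic energy above the separated molecules at ωB97M-V/def2-TZVP//B3LYP-D3(BJ)/def2-SVP in the gas phase.

Now a ladder of energy kinds, one rung at a time, all for the same saddle point. First rung: the step has a 5.6 kcal/mol barrier in electronic energy with zero-point energy above the separated molecules at ωB97M-V/def2-TZVP//B3LYP-D3(BJ)/def2-SVP in the gas phase. Second rung: the saddle point carries a 5.2 kcal/mol barrier in enthalpy above the separated molecules at ωB97M-V/def2-TZVP//B3LYP-D3(BJ)/def2-SVP in the gas phase. Free energy is the third rung and comes in four versions. The plain version is a 16.2 kcal/mol barrier in free energy (harmonic, 1 atm) above the separated molecules at ωB97M-V/def2-TZVP//B3LYP-D3(BJ)/def2-SVP in the gas phase. The low-mode treatment after Grimme places each vibration's entropy between that of a harmonic oscillator and that of a free rotor, the softer the vibration the closer to the rotor, while zero-point energy and enthalpy stay harmonic. With that treatment the step has a 16.7 kcal/mol barrier in free energy (low modes after Grimme, 1 atm) above the separated molecules at ωB97M-V/def2-TZVP//B3LYP-D3(BJ)/def2-SVP in the gas phase. The other standard state comes with a 14.3 kcal/mol barrier in free energy (harmonic, 1 M) above the separated molecules at ωB97M-V/def2-TZVP//B3LYP-D3(BJ)/def2-SVP in the gas phase. Its counterpart is a 14.8 kcal/mol barrier in free energy (low modes after Grimme, 1 M) above the separated molecules at ωB97M-V/def2-TZVP//B3LYP-D3(BJ)/def2-SVP in the gas phase.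

On the geometries optimised at B3LYP-D3(BJ)/def2-SVP, the saddle point's and those of the minima on both sides, the barrier in electronic energy above the separated molecules in the gas phase comes to 2.6 kcal/mol at B3LYP-D3(BJ)/def2-SVP, 8.2 kcal/mol at M06-2X/def2-TZVP, 7.3 kcal/mol at ωB97X-D/6-311+G(d,p), 6.4 kcal/mol at ωB97X-D/def2-SVP and 5.7 kcal/mol at ωB97M-V/def2-TZVP. Each of these can be read against the level that made the geometries. Taking them one at a time, with B3LYP-D3(BJ)/def2-SVP as the reference, M06-2X/def2-TZVP//B3LYP-D3(BJ)/def2-SVP gives a barrier, counted from the separated molecules, that is 5.6 kcal/mol higher, in electronic energy in the gas phase. Next, with B3LYP-D3(BJ)/def2-SVP as the reference, ωB97X-D/6-311+G(d,p)//B3LYP-D3(BJ)/def2-SVP gives a barrier, counted from the separated molecules, that is 4.7 kcal/mol higher, in electronic energy in the gas phase. And with B3LYP-D3(BJ)/def2-SVP as the reference, ωB97X-D/def2-SVP//B3LYP-D3(BJ)/def2-SVP gives a barrier, counted from the separated molecules, that is 3.8 kcal/mol higher, in electronic energy in the gas phase.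

Last question on the barrier: what does a continuum around the molecules do to the saddle point? Going from the gas phase to a conductor-like polarizable continuum model of acetonitrile at B3LYP-D3(BJ)/def2-SVP, in electronic energy, raises the barrier, counted from the separated molecules, by 1.9 kcal/mol. A second treatment: going from the gas phase to the SMD (solvation model based on density) continuum model of acetonitrile at B3LYP-D3(BJ)/def2-SVP, in electronic energy, raises the barrier, counted from the separated molecules, by 2.1 kcal/mol. A third: going from the gas phase to the SMD (solvation model based on density) continuum model of toluene at B3LYP-D3(BJ)/def2-SVP, in electronic energy, raises the barrier, counted from the separated molecules, by 1.8 kcal/mol.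

Where does the step lead? It ends at the ring `CC[C@H]1ON=C(C#N)S1`. The step shows a reaction energy of -46.6 kcal/mol in electronic energy between the minima at the two ends of the path at ωB97M-V/def2-TZVP//B3LYP-D3(BJ)/def2-SVP in the gas phase. The path has a reaction energy of -34.2 kcal/mol in electronic energy between the minima at the two ends of the path at B3LYP-D3(BJ)/def2-SVP in the gas phase.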